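`CC(=O)[C:5](C)=[N+:2]=[N-:9].C[C:3]#[C:7]Br`

Five atoms make up the ring in which the bonds change: C5, N2 and N9 of `CC(=O)[C:5](C)=[N+:2]=[N-:9]`, and C3 and C7 of `C[C:3]#[C:7]Br`. C5 carries a methyl group and an acetyl group. C3 carries a methyl group and C7 the bromine, and a triple bond joins these two carbons. C5 and N9, the two ends of the three-atom chain, each need one carbon of that triple bond. The two alkyne carbons bear different groups, and this opens a fork: which carbon goes to which end?

On the bromo-bearing carbon at nitrogen path, C5-C3 and N9-C7 form: `CC(=O)[C:5](C)=[N+:2]=[N-:9].C[C:3]#[C:7]Br>>CC(=O)[C@@:5]1(C)[N:2]=[N:9][C:7](Br)=[C:3]1C`. The bromine then sits on the ring carbon bonded to N9. On the bromo-bearing carbon at carbon path, C5-C7 and N9-C3 form: `CC(=O)[C:5](C)=[N+:2]=[N-:9].C[C:3]#[C:7]Br>>CC(=O)[C@:5]1(C)[N:2]=[N:9][C:3](C)=[C:7]1Br`. Here the bromine sits on the ring carbon bonded to C5, and the methyl-bearing C3 is bonded to N9. As drawn, C5-N2 is a double bond in the reactant and a single bond in each product. C3-C7 is a triple bond in the reactant and a double bond in each product.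

Three questions stand open. How far apart are the reacting atoms at each transition state? How high is each barrier? And do the two transition states differ in the charges on their ring atoms?

Charges are IAO charges and bond orders are Wiberg bond orders in the IAO basis, at B3LYP-D3(BJ)/def2-SVP. Take the pairing that joins C5 to C3. The optimised saddle point has C5-C3 at 2.35 Å and N9-C7 at 2.21 Å at the transition state of the bromo-bearing carbon at nitrogen path. Now the other pairing, which joins C5 to C7: its saddle point shows C5-C7 at 2.30 Å and N9-C3 at 2.27 Å at the transition state of the bromo-bearing carbon at carbon path. How far along the way do these two structures stand? The transition state is early in both paths.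

How high is the climb to them? The level is ωB97M-V/def2-TZVP//B3LYP-D3(BJ)/def2-SVP in the gas phase and the energies are given in electronic energy, unless something else is named; a barrier is counted from the separated molecules. In the calculation, the barrier in electronic energy above the separated molecules at ωB97M-V/def2-TZVP//B3LYP-D3(BJ)/def2-SVP in the gas phase on the bromo-bearing carbon at nitrogen path, 17.5 kcal/mol, and that on the bromo-bearing carbon at carbon path, 17.0 kcal/mol, are about the same.

What does the gap between the two come to? The barrier in electronic energy above the separated molecules at ωB97M-V/def2-TZVP//B3LYP-D3(BJ)/def2-SVP in the gas phase of the bromo-bearing carbon at carbon path and that of the bromo-bearing carbon at nitrogen path lie 0.5 kcal/mol apart, which counts as about the same. The bromo-bearing carbon at carbon path and the bromo-bearing carbon at nitrogen path lie too close to name a winner.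

Now the charges, atom by atom. Begin at C5, the carbon that gains a new bond on both paths: the charge on C5 at the transition state of the bromo-bearing carbon at nitrogen path, -0.01 e, and that at the transition state of the bromo-bearing carbon at carbon path, 0.00 e, are about the same. The bromine-bearing carbon comes next, and the calculation has C7 with a charge of -0.23 e at the transition state of the bromo-bearing carbon at nitrogen path, beside C7 with a charge of -0.23 e at the transition state of the bromo-bearing carbon at carbon path. The methyl-bearing carbon shows C3 with a charge of -0.06 e at the transition state of the bromo-bearing carbon at nitrogen path, beside C3 with a charge of -0.05 e at the transition state of the bromo-bearing carbon at carbon path. The reacting nitrogen shows N9 with a charge of -0.06 e at the transition state of the bromo-bearing carbon at nitrogen path, beside N9 with a charge of -0.08 e at the transition state of the bromo-bearing carbon at carbon path.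

What of the two rings once they have closed? The reaction energy in electronic energy between the separate, relaxed molecules of the two sides at ωB97M-V/def2-TZVP//B3LYP-D3(BJ)/def2-SVP in the gas phase on the bromo-bearing carbon at nitrogen path, -54.6 kcal/mol, and that on the bromo-bearing carbon at carbon path, -54.8 kcal/mol, are about the same.

And the two barriers with the method behind the geometries? The barrier in electronic energy above the separated molecules at B3LYP-D3(BJ)/def2-SVP in the gas phase on the bromo-bearing carbon at nitrogen path, 13.9 kcal/mol, and that on the bromo-bearing carbon at carbon path, 13.3 kcal/mol, are about the same.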